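Start with the bonds you have to make and break, here in `c1cc([C:8]([C:6]2=[C:1]([CH3:3])CCCC2)=[O:7])ccn1>>c1cc(/[C:8](=[C:6]2\CCCC[C:1]2=[CH2:3])[OH:7])ccn1`: H3-O7 forms and H3-C3 breaks. Hydrogen H3 leaves the methyl carbon C3 and ends up on the carbonyl oxygen O7. What else has to change? Trace the double bonds in the drawing: C1-C6 drops to a single bond and C8-O7 drops to a single bond, while C3-C1 rises to a double bond and C6-C8 rises to a double bond. You are looking at a ketone that becomes an enol.

Every member has a six-membered carbon ring. C1 and C6 are neighbouring atoms of that ring, C3 hangs on C1 and C8 hangs on C6.

What varies? The group on C8, and nothing else. The 4-pyridyl member, `[CH3:3][C:1]1=[C:6]([C:8](=[O:7])c2ccncc2)CCCC1`, has a six-membered ring with one nitrogen, and that nitrogen stands opposite the point of attachment. The 3-pyridyl member, `[CH3:3][C:1]1=[C:6]([C:8](=[O:7])c2cccnc2)CCCC1`, has the same ring, with one carbon between the nitrogen and the point of attachment. The acetoxymethyl member, `CC(=O)OC[C:8](=[O:7])[C:6]1=[C:1]([CH3:3])CCCC1`, has an open chain: a methylene carbon that bears the oxygen of an acetate ester. The 1,3-dioxolan-2-yl member, `[CH3:3][C:1]1=[C:6]([C:8](=[O:7])C2OCCO2)CCCC1`, has a five-membered ring, attached through the carbon between its two oxygens. You can sort these into two pairs. In the pyridyl members, C8 is bonded to a carbon of the nitrogen ring; in the other two, C8 is bonded to a saturated carbon that bears oxygen, one oxygen in the acetoxymethyl member and two in the 1,3-dioxolan-2-yl member.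

Three questions are open. How high is the barrier in each member? Does the reaction energy go along with it? And what does each transition state look like?

Here the level is ωB97M-V/def2-TZVP//B3LYP-D3(BJ)/def2-SVP in the gas phase, energies are told in electronic energy and a barrier is measured from the reactant at its lowest located minimum, save where something else is named. So how high is the climb? In rising order of the barrier in electronic energy above the reactant at its lowest located minimum at ωB97M-V/def2-TZVP//B3LYP-D3(BJ)/def2-SVP in the gas phase: the acetoxymethyl member, 31.7 kcal/mol; the 4-pyridyl member, 33.0 kcal/mol, and the 1,3-dioxolan-2-yl member, 33.1 kcal/mol, about the same; the 3-pyridyl member, 34.4 kcal/mol.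

Now the reaction energies, member by member. The pyridyl pair opens with a reaction energy of 14.9 kcal/mol in electronic energy between the reactant and the product, each at its lowest located minimum at ωB97M-V/def2-TZVP//B3LYP-D3(BJ)/def2-SVP in the gas phase for the 4-pyridyl member. Beside it stands a reaction energy of 12.2 kcal/mol in electronic energy between the reactant and the product, each at its lowest located minimum at ωB97M-V/def2-TZVP//B3LYP-D3(BJ)/def2-SVP in the gas phase for the 3-pyridyl member. In the other pair you find a reaction energy of 11.5 kcal/mol in electronic energy between the reactant and the product, each at its lowest located minimum at ωB97M-V/def2-TZVP//B3LYP-D3(BJ)/def2-SVP in the gas phase for the acetoxymethyl member. Next to that comes a reaction energy of 10.5 kcal/mol in electronic energy between the reactant and the product, each at its lowest located minimum at ωB97M-V/def2-TZVP//B3LYP-D3(BJ)/def2-SVP in the gas phase for the 1,3-dioxolan-2-yl member.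

Does the reaction energy go along with the barrier here? Among the four members, in two of the three pairs that differ in both, the lower barrier in electronic energy above the reactant at its lowest located minimum at ωB97M-V/def2-TZVP//B3LYP-D3(BJ)/def2-SVP in the gas phase goes with the lower reaction energy between the reactant and the product, each at its lowest located minimum, in the other one with the higher: the two do not go one way together; in two further pairs the barrier differs though the reaction energy does not.

Now turn to the saddle point itself. By bond order is meant the Wiberg bond order in the IAO basis, at B3LYP-D3(BJ)/def2-SVP. Where on the path does it stand? The transition state is central in all four members. How long is the breaking bond there? In rising order of the length of H3-C3 at the transition state: the 1,3-dioxolan-2-yl member, 1.37 Å, and the 3-pyridyl member, 1.38 Å, and the 4-pyridyl member, 1.38 Å, about the same; the acetoxymethyl member, 1.42 Å. And the forming bond? The pyridyl pair has H3-O7 at 1.23 Å at the transition state of the 4-pyridyl member and H3-O7 at 1.24 Å at the transition state of the 3-pyridyl member. The other pair has H3-O7 at 1.21 Å at the transition state of the acetoxymethyl member and H3-O7 at 1.24 Å at the transition state of the 1,3-dioxolan-2-yl member.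

Take the acetoxymethyl member and ask how far each bond has come. H3-O7 has made 54% of its change in bond order at the transition state of the acetoxymethyl member, and H3-C3 has made 58% of its change in bond order. What do those two figures say about the pair of bonds? At the transition state of the acetoxymethyl member, H3-C3 and H3-O7 are about equally far along.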